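`CC[c:7]1o[cH:2][cH:6][cH:5]1.C[N:9]=[O:4]>>CC[C@:7]12O[C@H:2]([CH:6]=[CH:5]1)[N:9](C)[O:4]2`

`Cl[c:7]1o[cH:2][cH:6][cH:5]1.C[N:9]=[O:4]>>C[N:9]1[C@@H:2]2O[C@@:7](Cl)([CH:5]=[CH:6]2)[O:4]1`

Read from left to right, both reactions drawn here are of one class: each is a hetero-Diels-Alder reaction of a diene with a heterodienophile.

The single change between the two structures is the group on C7: the ethyl member carries an ethyl group there, the chloro member a chlorine atom. Each diene is a furan ring, in which C7 and C2 are the two carbons bonded to the ring oxygen, and C5 and C6 complete the ring, with C5 bonded to C7 and C6 bonded to C2. The heterodienophile in both reactions is nitrosomethane, with a methyl group on N9 and a double bond between N9 and O4. Two bonds form, C2-N9 and C7-O4, and no bond breaks. The varied group therefore sits directly on a reacting atom, one that gains a bond. In the former furan ring, C2-C6 and C5-C7 drop to single bonds and C6-C5 rises to a double bond, while N9-O4 drops to a single bond. Each product is a bridged bicycle: a new six-membered ring runs through C2, C6, C5, C7, O4 and N9, the ring oxygen spans C2 and C7 as a bridge, and the varied group remains on the bridgehead C7.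

The level and the medium stay the same throughout: B3LYP-D3(BJ)/def2-SVP, in the gas phase; both kinds of energy are asked on one set of geometries, optimised at B3LYP-D3(BJ)/def2-SVP, with the harmonic frequencies from there; at 1.0 kcal/mol or less a gap counts as too close to call; a barrier means, for both members, the height above the separated molecules; for the free energies every molecule counts as an ideal gas at 1 atm and 298.15 K; the free energy, unlike the electronic energy, counts that two separate molecules give up free motion to reach one saddle point. In electronic energy, the ethyl member has a barrier of 11.1 kcal/mol and the chloro member one of 13.0 kcal/mol, a gap of 1.9 kcal/mol with the ethyl member as the lower. The ethyl member comes to a barrier of 26.7 kcal/mol in free energy, the chloro member to one of 28.6 kcal/mol; between the two lies a gap of 1.9 kcal/mol, the ethyl member being the lower. Between electronic energy and free energy the two barriers move by +15.6 kcal/mol (the ethyl member) and +15.6 kcal/mol (the chloro member): taken as the chloro member's barrier less the ethyl member's, the gap is +1.9 kcal/mol before the change and after, no move to the tenth. Taking the counted pairs of the class together, 509 pairs of 516 reactions, 15.2 kcal/mol is the median size of a barrier's move and 0.4 kcal/mol that of a gap's; eight of ten gaps move by 0.7 kcal/mol or less; counted over the 357 pairs whose gap is called in electronic energy: the same order in free energy in 325, the other order in none, too close to call in 32; this pair is one of those counted. When a further pair of the class is taken up, the gap in free energy is usually found within 0.7 kcal/mol of the gap in electronic energy; a barrier by itself moves by 15.2 kcal/mol in the median, at least twice as far as a gap (0.4 kcal/mol); these numbers leave aside how near the harmonic treatment comes to the truth. Worked on this pair: a move of 0.0 kcal/mol, within the 0.7 kcal/mol that eight of ten keep; and the order stands: the lower barrier is the ethyl member's in electronic energy and in free energy.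

How often such an estimate holds was counted on some computed cases of the class; for further cases it may hold less often.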